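What can be read off the drawing before any number is asked for? The reactant `[H]/N=[CH:9]/[C:5](N)(O)[CH:8]=O` has a central carbon, C5, that bears four groups: an amino group, a hydroxyl group, the formyl carbon C8 and the imine carbon C9. C9 carries the hydrogen H9 and is doubly bonded to a nitrogen that has a hydrogen of its own. The products are `N=[C:9]=[C:5](N)O` and `O=[CH2:8]`. To get there, C9-H9 breaks, C8-H9 forms and C5-C8 breaks. In the drawn product C5-C9 rises to a double bond. The reacting atoms C9, C5, C8 and H9 close a ring of four atoms at the transition state.

What would someone say who had only these structures? The forecaster reasoned that a four-membered hydrogen transfer is the least favourable kind of cyclic transfer. It reasoned that an imine carbon should give up its hydrogen reluctantly, and so it expected the barrier to be high. On the sequence, the forecaster argued that the amino and hydroxyl groups on C5 would stabilise the electron deficiency that develops there as the formyl carbon leaves. The carbon-carbon cleavage should therefore run in front, with the hydrogen expected to cross only once C8 had moved away. The forecaster pictured two phases across one saddle: a stretch of the carbon-carbon bond, then the hydrogen transfer with the formation of the cumulated double bond. It expected a late, product-like saddle, since the forecaster thought the breaking of a strong bond and the making of a cumulated system would put the products high.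

Each of these claims needs a number, and numbers need conventions. For what follows, energies are given in electronic energy at B3LYP-D3(BJ)/def2-SVP in the gas phase, unless something else is named, and a barrier is counted from the minimum at the reactant end of the path. For the bonds, the bond orders are of Wiberg's kind, in the IAO basis.

Which question comes up at once? The place of the saddle on the path, and where the hydrogen and the formyl carbon stand there. The calculation gives that 30% into the stretch of the path in which the bonds change, the electronic energy at B3LYP-D3(BJ)/def2-SVP in the gas phase stands at 69.7 kcal/mol above the minimum at the reactant end of the path; C8-H9 is 1.26 Å long (bond order 0.66), C9-H9 is 1.79 Å long (0.19), C5-C8 is 1.61 Å long (0.82). On the placement of the saddle, the blind forecast that the transition state would be late does not hold: judged by how far the bond changes have come, the transition state is central.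

How high is the top? The calculation gives a barrier of 69.7 kcal/mol in electronic energy above the minimum at the reactant end of the path at B3LYP-D3(BJ)/def2-SVP in the gas phase. A second functional on the same geometry gives a barrier of 75.7 kcal/mol in electronic energy above the minimum at the reactant end of the path at ωB97M-V/def2-TZVP//B3LYP-D3(BJ)/def2-SVP in the gas phase. As for the height, the blind forecast of 60.0 kcal/mol for the barrier in electronic energy above the minimum at the reactant end of the path at B3LYP-D3(BJ)/def2-SVP in the gas phase came out 9.7 kcal/mol too low.

Now the sequence, which has to be judged over the whole path. What do the two bonds to H9 do relative to each other? By the calculation, along the path C9-H9 and C8-H9 change together. And the carbon-carbon bond against the hydrogen transfer? Here the blind forecast that C5-C8 would change before C9-H9 along the path does not hold: along the path C9-H9 changes before C5-C8. Where each change reaches its midpoint can be located: C9-H9 is half changed at 20% of the stretch of the path in which the bonds change, and C5-C8 is half changed at 67% of that stretch.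

Does this spacing split the path into separate phases? On that count, the blind forecast that the path would run in two stages does not hold: the path has a single stage.

What is left to check is the product end, where the thing to look at is the separation of C8 from C5 and the energy that remains. The calculation gives that 100% into the stretch of the path in which the bonds change, the electronic energy at B3LYP-D3(BJ)/def2-SVP in the gas phase stands at 43.9 kcal/mol above the minimum at the reactant end of the path; C8-H9 is 1.12 Å long (bond order 0.91), C9-H9 is 2.59 Å long (0.00), C5-C8 is 2.29 Å long (0.18).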